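Look at the groups on the reacting atoms of this step: `C=CC[N+:7](=[CH2:3])[O-:4].CNC(=O)[CH:1]=[CH2:8]>>C=CC[N:7]1[CH2:3][CH2:8][C@@H:1](C(=O)NC)[O:4]1`. The step drawn here, read from left to right, is a 1,3-dipolar cycloaddition of a nitrone to an alkene. What do you find on the nitrone, the left-hand molecule? N7 carries a positive formal charge and an allyl group, and it is double-bonded to C3, a methylene end. O4 is bonded to N7 and carries a negative formal charge. And the other molecule? It is an alkene with C1 and C8 as its two double-bonded carbons: C8 is a methylene end, while C1 carries one hydrogen and the methylcarbamoyl group. Which bonds are new on the right? Two bonds form: C3-C8 joins the two methylene ends, and O4-C1 ties the nitrone oxygen to the carbon that bears the methylcarbamoyl group. And which double bonds are gone? C3-N7 drops to a single bond, and C8-C1 drops to a single bond. What do you have on the product side? You have one neutral molecule with a five-membered ring of N7, C3, C8, C1 and O4. N7 and O4 carry no formal charge there, and C1 is a stereocentre, drawn with one defined configuration. One set of geometries, optimised at B3LYP-D3(BJ)/def2-SVP, serves both levels; all energies are electronic energies in the gas phase; reaction energies are differences between the separate, relaxed molecules of the two sides. This step's reaction energy reads -36.0 kcal/mol at B3LYP-D3(BJ)/def2-SVP and -39.0 kcal/mol at ωB97M-V/def2-TZVP: a shift of -3.0 kcal/mol. Within the class, over 482 counted steps, shifts run from -6.0 kcal/mol to -2.4 kcal/mol in eight cases of ten, with a median of -3.8 kcal/mol; this step, one of those counted, lies inside that span. As to a further step of the class, the estimate of the reaction energy at ωB97M-V/def2-TZVP is the value at B3LYP-D3(BJ)/def2-SVP less 3.8 kcal/mol, allowing 2.2 kcal/mol, that span's farthest reach from its median; that margin is on the change of level alone. Worked on this step, -36.0 kcal/mol less 3.8 kcal/mol makes -39.8 kcal/mol, where ωB97M-V/def2-TZVP gives -39.0 kcal/mol, a gap of 0.8 kcal/mol, inside the margin.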